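`C/[N+:2]([CH2-:5])=[CH:1]/[C:6](C)=O.CO[CH:3]=[CH2:8]`

What happens to the barrier of this ring closure when the acetyl group on C1 of the dipole is exchanged for a vinyl group?

Let us begin with the drawing. The acetyl member is `C/[N+:2]([CH2-:5])=[CH:1]/[C:6](C)=O.CO[CH:3]=[CH2:8]>>CO[C@H:3]1[CH2:5][N:2](C)[C@H:1]([C:6](C)=O)[CH2:8]1`. In the dipole, `C/[N+:2]([CH2-:5])=[CH:1]/[C:6](C)=O`, N2 carries a methyl group and stands between two carbons: C1, which bears the acetyl group, and C5, a methylene end. The alkene, `CO[CH:3]=[CH2:8]`, has a methoxy group on C3, and C8 is its terminal methylene carbon. Two bonds form, C1-C8 and C5-C3. The product, `CO[C@@H]1C[C@@H](C(C)=O)N(C)C1`, is a five-membered ring containing one nitrogen. The vinyl member starts from the dipole `C=C/[CH:1]=[N+:2](/C)[CH2-:5]` and the same alkene. The one change is the group on C1, an atom that gains a bond.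

The forecaster reasoned that the methoxy group would push electron density onto C8. It expected C8 to act as the nucleophilic end and to bond to C1. The speed of the pairing should then depend mainly on how well the dipole could accept electrons at C1. An acetyl group on C1 should pull electron density out of the dipole, and the forecaster took this to make C1 a good electrophilic end, probably mistakenly, since the acetyl group makes C1 enolate-like and leaves C5 the more electrophilic end. On the forecaster's premise, a vinyl group should only spread the charge mildly and leave C1 a weaker electrophile. The forecaster concluded that the acetyl member would have the lower barrier, and it guessed a size for the gap between the two.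

Unless the sentence names something else, read every energy as electronic energy at ωB97M-V/def2-TZVP on geometries from B3LYP-D3(BJ)/def2-SVP in the gas phase and every barrier as measured from the separated molecules. The blind forecast that the acetyl member would have the lower barrier does not hold: the barrier in electronic energy above the separated molecules at ωB97M-V/def2-TZVP//B3LYP-D3(BJ)/def2-SVP in the gas phase for the vinyl member, 5.5 kcal/mol, is lower than that for the acetyl member, 10.2 kcal/mol. On the size of the gap, the blind forecast of 3.0 kcal/mol for the gap by which the acetyl member would lie below the other, both barriers taken in electronic energy above the separated molecules at ωB97M-V/def2-TZVP//B3LYP-D3(BJ)/def2-SVP in the gas phase, came out 7.7 kcal/mol too large. Read from the acetyl member to the vinyl member, the barrier in electronic energy above the separated molecules at ωB97M-V/def2-TZVP//B3LYP-D3(BJ)/def2-SVP in the gas phase of the vinyl member lies 4.7 kcal/mol below that of the acetyl member. Each structure also has an energy at the level of its geometry, and there the barrier in electronic energy above the separated molecules at B3LYP-D3(BJ)/def2-SVP in the gas phase for the vinyl member, 3.0 kcal/mol, is lower than that for the acetyl member, 6.1 kcal/mol.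

Now look at each transition state, one forming bond at a time. The group was changed on C1. The bond to ask about now is the new one at that atom, C1-C8. The bond orders are of Wiberg's kind, in the IAO basis, at B3LYP-D3(BJ)/def2-SVP. At the bond on the changed atom, the two members are about the same in the C1-C8 distance and the share of its change in bond order that C1-C8 has made, all at the transition state.

The other new bond, C5-C3, joins the methylene end of the dipole to the methoxy-bearing carbon of the alkene. In the optimised structures, C5-C3 at the transition state of the vinyl member, 2.31 Å, is longer than that bond at the transition state of the acetyl member, 2.21 Å. As for bond order, the share of its change in bond order that C5-C3 has made at the transition state of the vinyl member, 32%, is smaller than that at the transition state of the acetyl member, 38%. Inside the acetyl member, C1-C8 at the transition state of the acetyl member, 2.45 Å, is longer than C5-C3, 2.21 Å. Inside the vinyl member, C5-C3 at the transition state of the vinyl member, 2.31 Å, is shorter than C1-C8, 2.43 Å. On where the saddle point stands along the path, the transition state is early in both members. The two rings close the step, and the reaction energy in electronic energy between the separate, relaxed molecules of the two sides at ωB97M-V/def2-TZVP//B3LYP-D3(BJ)/def2-SVP in the gas phase for the vinyl member, -65.0 kcal/mol, is lower than that for the acetyl member, -51.6 kcal/mol.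

Does the barrier go along with the C5-C3 distance at the transition state?

In this pair the lower barrier in electronic energy above the separated molecules at ωB97M-V/def2-TZVP//B3LYP-D3(BJ)/def2-SVP in the gas phase goes with the longer C5-C3 distance at the transition state.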